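The bonds to be made and broken can be read from the labelled step `N#CCC[CH2:4][c:5]1[n:1][o:8][c:7](=O)[o:2]1>>N#CCC[CH2:4][N:1]=[C:5]=[O:2].O=[C:7]=[O:8]`. C4-N1 forms. C4-C5 breaks, N1-O8 breaks and C7-O2 breaks. C5-O2 rises to a double bond, and O8-C7 rises to a double bond. The ring of `N#CCC[CH2:4][c:5]1[n:1][o:8][c:7](=O)[o:2]1` has five atoms as drawn. The methylene carbon C4 starts on C5 and ends on N1, so the chain changes its point of attachment from carbon to nitrogen. C5 keeps N1 and O2 and becomes the carbon of the isocyanate `N#CCCCN=C=O`, while C7 leaves with O8 and its carbonyl oxygen as `O=C=O`. The cyano group at the other end of the chain appears unchanged on both sides of the arrow. As drawn, from left to right, this step is a loss of carbon dioxide from a dioxazolone to an isocyanate (the Lossen type).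

How high does the saddle point between these structures stand? What happens to that figure when the energy method changes and the geometries stay? What separates the two ends of the path? One saddle point can be quoted with several correct barriers, and a convention has to come first. The level is ωB97M-V/def2-TZVP//B3LYP-D3(BJ)/def2-SVP in the gas phase and the energies are given in electronic energy, unless something else is named; a barrier is counted from the reactant at its lowest located minimum. For this saddle point the calculation gives a barrier in electronic energy above the reactant at its lowest located minimum at ωB97M-V/def2-TZVP//B3LYP-D3(BJ)/def2-SVP in the gas phase that comes to 43.0 kcal/mol.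

Other methods applied to the same structures extend this single figure. Keeping the structures of the saddle point and of the minima on both sides as B3LYP-D3(BJ)/def2-SVP gave them, the barrier in electronic energy above the reactant at its lowest located minimum in the gas phase is 39.8 kcal/mol at B3LYP-D3(BJ)/def2-SVP, 50.0 kcal/mol at M06-2X/6-31G(d), 47.0 kcal/mol at M06-2X/def2-TZVP and 43.0 kcal/mol at ωB97M-V/def2-TZVP. How far do the two M06-2X entries stand from the figure of the method that produced the geometries? Going from B3LYP-D3(BJ)/def2-SVP to M06-2X/6-31G(d)//B3LYP-D3(BJ)/def2-SVP, in electronic energy in the gas phase, raises the barrier, counted from the reactant at its lowest located minimum, by 10.1 kcal/mol. In the same comparison, going from B3LYP-D3(BJ)/def2-SVP to M06-2X/def2-TZVP//B3LYP-D3(BJ)/def2-SVP, in electronic energy in the gas phase, raises the barrier, counted from the reactant at its lowest located minimum, by 7.2 kcal/mol.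

What remains is where the step leads. The path ends with a reaction energy of -44.5 kcal/mol in electronic energy between the minima at the two ends of the path at B3LYP-D3(BJ)/def2-SVP in the gas phase. The step closes with a reaction energy of -39.6 kcal/mol in electronic energy between the minima at the two ends of the path at ωB97M-V/def2-TZVP//B3LYP-D3(BJ)/def2-SVP in the gas phase.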